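In the drawn step `COC(=O)[C:7]1=[CH:9][C@@H:2]2C[C@H](NC(C)=O)[C@H:5]1[O:8][C:3]2=O>>COC(=O)[C:7]1=[CH:5][C@@H](NC(C)=O)C[CH:2]=[CH:9]1.O=[C:3]=[O:8]`, a methyl ester sits on C7, and an acetamido group sits on the ring carbon next to C5. The step drawn here, read from left to right, is a retro-Diels-Alder loss of carbon dioxide from the bicyclic adduct of a 2-pyrone and an alkene. The reactant `COC(=O)[C:7]1=[CH:9][C@@H:2]2C[C@H](NC(C)=O)[C@H:5]1[O:8][C:3]2=O` is a bicycle with C2 and C5 as its two bridgeheads, each bearing one hydrogen. Three bridges join them. The first consists of C9 and C7, linked by a double bond, with C9 bonded to C2 and C7 bonded to C5. The second consists of a methylene group on C2 and the carbon with the acetamido group on C5. The third is the lactone unit, in which the carbonyl carbon C3 is bonded to C2 and the ring oxygen O8 is bonded to C5. Each ring formed by two of the bridges counts six atoms. The product side holds two molecules. One is carbon dioxide, `O=[C:3]=[O:8]`, made up of C3, O8 and the carbonyl oxygen of C3. The other, `COC(=O)[C:7]1=[CH:5][C@@H](NC(C)=O)C[CH:2]=[CH:9]1`, is a cyclohexadiene with one six-membered carbon ring. C2-C3 breaks and C5-O8 breaks, and no new bond joins two atoms that were unbonded in the reactant. C2-C9 rises to a double bond, C7-C5 rises to a double bond, and O8-C3 rises to a double bond. C9-C7 drops to a single bond. The diene runs C2, C9, C7, C5, so the methyl ester sits on an inner carbon of the diene, and the outer carbons, C2 and C5, each carry one hydrogen. Each reaction energy is taken between the separate, relaxed molecules of the two sides; electronic energies in the gas phase are used throughout; one set of geometries, optimised at B3LYP-D3(BJ)/def2-SVP, serves both levels. From B3LYP-D3(BJ)/def2-SVP to B3LYP-D3(BJ)/def2-TZVP this step's reaction energy goes from -2.3 kcal/mol to -8.6 kcal/mol: a shift of -6.3 kcal/mol. Within the class, over 384 counted steps, the median shift is -6.7 kcal/mol, with eight of ten between -7.5 kcal/mol and -6.2 kcal/mol; among those counted, this step lies inside that span. For a further step in this class, the class's rule gives its reaction energy at B3LYP-D3(BJ)/def2-TZVP as the one at B3LYP-D3(BJ)/def2-SVP less 6.7 kcal/mol, with a margin of 0.8 kcal/mol (how far the span above reaches from its median); the margin is on the shift between the two levels alone, not on how accurate either level is. Applied to this step, the rule turns -2.3 kcal/mol into -9.0 kcal/mol (less 6.7 kcal/mol), where B3LYP-D3(BJ)/def2-TZVP gives -8.6 kcal/mol, 0.4 kcal/mol away, inside the margin.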